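How do nitrous oxide and this alkyne join up, and how high is the barrier of that step?

Start with the ring of five reacting atoms at the saddle point, and take its atoms from the reaction as drawn: `[N-:2]=[N+:3]=[O:1].COC(=O)C[C:4]#[C:8]C>>COC(=O)C[c:4]1[o:1][n:3][n:2][c:8]1C`. As drawn, from left to right, this step is a 1,3-dipolar cycloaddition of nitrous oxide to an alkyne.

Nitrous oxide, `[N-:2]=[N+:3]=[O:1]`, is a chain of three atoms: O1 is double-bonded to the central N3, and N3 is double-bonded to N2. As drawn, N3 holds a formal positive charge and the terminal N2 a formal negative charge. The alkyne, `COC(=O)C[C:4]#[C:8]C`, has its triple bond between C4 and C8. C8 carries a methyl group, and C4 carries a methylene group joined to the carbonyl carbon of a methyl ester. Two bonds form: O1-C4 and N2-C8. In the product these two bonds close a ring that also takes in C4-C8, drawn triple in the alkyne, and O1-N3 and N3-N2, drawn double in nitrous oxide. C4 now bears O1 and its methylene group, C8 bears N2 and its methyl group, and the formal charges on N2 and N3 are gone.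

In this class two molecules meet at the saddle point; level, geometries and harmonic frequencies: B3LYP-D3(BJ)/def2-SVP; ideal gases, 298.15 K, 1 atm each; barriers count from the separated molecules. From electronic to Gibbs free energy a barrier adds three changes: zero-point energy, thermal enthalpy, and entropy times minus the temperature. A barrier of 35.2 kcal/mol in free energy stands beside this step's electronic barrier of 23.2 kcal/mol: the correction is +12.0 kcal/mol. By itself the entropy term is +12.0 kcal/mol: two molecules that moved freely are one unit at the saddle point, and that motion is now vibration. 119 of this class's steps give a median correction of +11.0 kcal/mol; their middle four fifths span +10.5 kcal/mol to +12.3 kcal/mol; the step told here lies inside that range. The class's lesson for a further step: electronic barrier plus 11.0 kcal/mol for the barrier in free energy; a margin of 1.3 kcal/mol covered at least four in five counted steps. The rule's answer for this step is 34.2 kcal/mol, the calculated barrier 35.2 kcal/mol; they part by 1.0 kcal/mol: inside the margin.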